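The question is which bonds have to be made and broken when the open chain on the left of `C[Si](C)(C)C/[C:6](=[N:7]\C)[C:3](C)=[N+:1]=[N-:5]>>C[Si](C)(C)C[c:6]1[n:7](C)[n:5][n:1][c:3]1C` becomes the ring on the right, and what stands at the reacting atoms on each side.

As drawn, from left to right, this step is a ring closure of an alpha-diazoimine to a 1,2,3-triazole.

One bond has to be made, N7-N5, joining the imine nitrogen to the end nitrogen of the diazo unit, and none has to be broken. In the same step, N7-C6 and C3-N1 drop to single bonds and C6-C3 rises to a double bond.

The molecule on the left is an open chain. C6 carries a trimethylsilylmethyl group and is the imine carbon, with N7 as its imine partner, and N7 carries a methyl group. C3, the neighbour of C6, carries a methyl group and the diazo unit, whose inner nitrogen N1 bears a positive formal charge and whose end nitrogen N5 bears a negative one.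

The molecule on the right is the triazole, a five-membered ring of C3, N1, N5, N7 and C6 with three nitrogens in a row. It has no formal charges. N7 is now the methyl-bearing ring nitrogen, and it is bonded to C6 and N5. N1 and N5 carry no substituent.

All energies are electronic energies in the gas phase; both levels are run on one set of geometries, from B3LYP-D3(BJ)/def2-SVP; a reaction energy is the difference between the reactant and the product, each at its lowest located minimum.

At B3LYP-D3(BJ)/def2-SVP this step's reaction energy is -24.6 kcal/mol; at B3LYP-D3(BJ)/def2-TZVP it is -22.8 kcal/mol, a shift of +1.8 kcal/mol.

For this class (92 counted steps), the shift has a median of +2.3 kcal/mol, eight of ten from +1.9 kcal/mol to +2.8 kcal/mol; among those counted, this step lies under that span.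

For a further step in this class, its reaction energy at B3LYP-D3(BJ)/def2-SVP plus 2.3 kcal/mol stands for the one at B3LYP-D3(BJ)/def2-TZVP, usually to within 0.5 kcal/mol (how far that span reaches from its median); such a margin covers the move from one level to the other and says nothing of the error left at the second.

On this step: -24.6 kcal/mol plus 2.3 kcal/mol gives -22.3 kcal/mol, where B3LYP-D3(BJ)/def2-TZVP gives -22.8 kcal/mol, a gap of 0.5 kcal/mol, inside the margin; a step beyond the span's end nearer the median can still lie inside the margin, which is the span's longer side.

How often such an estimate holds was counted on some computed cases of the class; for further cases it may hold less often.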